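Methoxycarbonyl member: `COC(=O)[C:4]1=[C:6](OC)[CH2:1][S:3](=O)(=O)[CH2:2]1>>COC(=O)[C:4]([C:6](OC)=[CH2:1])=[CH2:2].O=[S:3]=O`. Ethyl member: `CC[C:4]1=[C:6](OC)[CH2:1][S:3](=O)(=O)[CH2:2]1>>CC[C:4]([C:6](OC)=[CH2:1])=[CH2:2].O=[S:3]=O`.

The pair shown is made of two reactions of a single class: from left to right as drawn, a cheletropic loss of sulfur dioxide from a 3-sulfolene to a diene each time.

Same in both members: the left-hand side is one molecule, a ring of five atoms running S3, C1, C6, C4, C2 and back to S3, with two oxygens on S3, a methoxy group on C6 and a double bond between C4 and C6. C1 and C2 are the ring's two methylene carbons, one on either side of S3. The right-hand side is two molecules: an open-chain diene and sulfur dioxide, which holds S3 and its two oxygens. The bond changes are the same for both members. Two bonds break: C1-S3 and C2-S3 are gone. C1-C6 rises to a double bond, C2-C4 rises to a double bond, and C4-C6 drops to a single bond. The carbon chain of the diene reads C1, C6, C4, C2, with the methylene carbons at its ends.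

The one changed group stands on C4. The methoxycarbonyl member has a methoxycarbonyl group there, joined through its carbonyl carbon; the ethyl member has an ethyl group, joined through its methylene carbon. On the left-hand side C4 is a ring atom, on the right-hand side an inner carbon of the diene. On each side the group sits directly on C4, an atom whose bonds change.

Structures are not part of the comparison: reactants and products are those optimised at B3LYP-D3(BJ)/def2-SVP for both levels; either member's reaction energy is a difference between the separate, relaxed molecules of the two sides: right-hand side less left-hand side; lower means further towards the negative; at 1.0 kcal/mol or less apart, two reaction energies are too close to call; the four reaction energies are electronic energies, computed for the gas phase.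

The methoxycarbonyl member has a reaction energy of 15.2 kcal/mol at M06-2X/def2-TZVP, the ethyl member one of 13.8 kcal/mol: a difference of 1.4 kcal/mol, and the ethyl member lies lower.

For the reaction energy at ωB97M-V/def2-TZVP the calculation returns 16.4 kcal/mol for the methoxycarbonyl member and 14.9 kcal/mol for the ethyl member: a difference of 1.5 kcal/mol, and the ethyl member lies lower.

Subtracting the methoxycarbonyl member's reaction energy from the ethyl member's gives the energy of a formal exchange: the ethyl member's reaction forwards, the methoxycarbonyl member's backwards.

As the level changes, the methoxycarbonyl member's reaction energy shifts by +1.2 kcal/mol, the ethyl member's by +1.1 kcal/mol; the difference reads -1.4 kcal/mol at M06-2X/def2-TZVP and -1.5 kcal/mol at ωB97M-V/def2-TZVP and so changes by 0.1 kcal/mol.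

In this class, where 397 pairs of 293 reactions are counted, by size, reaction energies shift by 0.9 kcal/mol in the median and differences change by 0.2 kcal/mol; eight in ten differences change by no more than 0.5 kcal/mol; of 300 pairs with a lower member at M06-2X/def2-TZVP, that member is still the lower at ωB97M-V/def2-TZVP in 285, the other one in none, and the call is too close in 15; this pair was itself counted.

In the case of one more pair from this class, estimate the difference at ωB97M-V/def2-TZVP by the one at M06-2X/def2-TZVP; eight times out of ten the two lie within 0.5 kcal/mol; the lower member stays the lower in 285 of 300 pairs that can be ranked; single reaction energies are shifted at least twice as much, 0.9 kcal/mol against 0.2 kcal/mol in the median; the 0.5 kcal/mol reflects how the differences scatter, not how accurate either level is.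

This pair: a change of 0.1 kcal/mol in the difference, within the 0.5 kcal/mol that covers eight pairs in ten; at M06-2X/def2-TZVP as at ωB97M-V/def2-TZVP, the lower reaction energy belongs to the ethyl member.

How often such an estimate holds was counted on some computed cases of the class; for further cases it may hold less often.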